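How do I read the barrier of `[H]/N=[C:8](/C)[NH2:6].[H]/[N:4]=[C:3](/C)N>>[H]/N=[C:8](/C)[C@@:3](C)(N)[NH:4][NH2:6]`, where C3-C8 and N4-N6 have to be made and C8-N6 has to be broken?

In this step, as in every member of its class, a carbon-carbon bond forms, a nitrogen-nitrogen bond forms, a carbon-nitrogen bond breaks and a carbon-nitrogen double bond becomes a single bond; the members are steps that start from two molecules, all from a public data set and recomputed here. The sorting looks at the changing bonds and at which of them share an atom, at nothing beyond in the molecules; the members hold up to 10 non-hydrogen atoms.

Let us start with the drawing. Both partners are the same molecule, acetamidine, and the labels tell the two copies apart. In one copy, C8 carries a methyl group, a double bond to an imine nitrogen with one hydrogen, and the amino nitrogen N6. In the other copy, C3 carries a methyl group, an amino group and a double bond to N4, which has one hydrogen.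

Now take the changes one at a time. C8-N6 breaks, and N4-N6 forms, which joins that amino nitrogen to N4. C3-C8 forms, and C3-N4 drops to a single bond. At the saddle point, C3, C8, N6 and N4 form a ring of four atoms.

The product has a new carbon-carbon bond and a new nitrogen-nitrogen bond. C3 now bears a methyl group, an amino group, N4 and C8, and it is a stereocentre as drawn. C8 now bears a methyl group, the imine nitrogen and C3. N4 bears one hydrogen, C3 and N6, and N6 is a terminal amino nitrogen on N4.

Gas phase, electronic energies, barriers from the separated molecules; the geometries come from B3LYP-D3(BJ)/def2-SVP. Between B3LYP-D3(BJ)/def2-SVP and ωB97M-V/def2-TZVP this step's barrier moves by +5.2 kcal/mol: from 88.4 kcal/mol to 93.6 kcal/mol. For that change the class's median is +6.7 kcal/mol over 44 steps computed alike; eight of ten lie between +4.8 kcal/mol and +9.7 kcal/mol; this step lies inside that span. For a next step computed alike expect the barrier at ωB97M-V/def2-TZVP within 3.0 kcal/mol of its barrier at B3LYP-D3(BJ)/def2-SVP plus the class's median: of the steps counted, eight of ten or more bear that out. 5.2 kcal/mol is this step's miss with nothing added, 1.5 kcal/mol its miss with the median added (88.4 kcal/mol gives 95.1 kcal/mol, against 93.6 kcal/mol at ωB97M-V/def2-TZVP); the second is within the allowance. This step belongs to the 44 steps counted.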